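`[H]/N=[C:3](\C)[O:6]/[C:9](C)=[CH:5]/O`

The ring of four reacting atoms at the saddle point, C3, O6, C9 and C5, belongs to the reaction `[H]/N=[C:3](\C)[O:6]/[C:9](C)=[CH:5]/O>>[H]/N=[C:3](\C)[C@@H:5](O)[C:9](C)=[O:6]`. The steps classed with this one are steps that start from one molecule, taken from a public data set and computed anew; they share one pattern of bonds with it: a carbon-carbon bond forms, a carbon-oxygen bond breaks, a carbon-oxygen single bond becomes a double bond and a carbon-carbon double bond becomes a single bond. Membership goes by the changing bonds and by which of them share an atom, not by what else the molecule bears; the largest member has 10 non-hydrogen atoms.

The reactant is an open chain with O6 as its central link. On one side of that oxygen stands C3, an imine carbon: it carries a methyl group and a double bond to a nitrogen that bears one hydrogen. On the other side stands C9, which carries a second methyl group and a double bond to C5. C5, the other end of this alkene, bears a hydroxyl group and one hydrogen. Four bonds change. C3-O6 breaks and C3-C5 forms, a new carbon-carbon bond between the imine carbon and the hydroxyl-bearing carbon. C9-O6 rises to a double bond, and C9-C5 drops to a single bond. In the product C5 is a stereocentre: it bears the hydroxyl group, one hydrogen, C3 and C9. C9 is now a ketone carbon, with O6 as its carbonyl oxygen and a methyl group beside it, and C3 bears the imine nitrogen, its methyl group and C5.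

In this class one molecule passes through the saddle point; its barriers here are measured from the minimum at the reactant end of the path, at B3LYP-D3(BJ)/def2-SVP, on that level's own geometries and harmonic frequencies, the gas ideal at 1 atm, 298.15 K. From electronic to Gibbs free energy a barrier adds three changes: zero-point energy, thermal enthalpy, and entropy times minus the temperature. This step's barrier goes from 63.4 kcal/mol in electronic energy to 61.3 kcal/mol in free energy: by -2.1 kcal/mol. Among 79 steps of this class the correction runs from -3.5 kcal/mol to -0.3 kcal/mol in four cases of five, with -1.8 kcal/mol as its median; the step told here lies inside that range. To estimate a further step of this class, take 1.8 kcal/mol off its electronic barrier and expect to be within 1.7 kcal/mol, as for at least four in five counted steps. Checked on this step itself: 61.6 kcal/mol from the rule, 61.3 kcal/mol from the calculation, a distance of 0.3 kcal/mol, inside the margin.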